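Which bonds have to be made and broken, named by their atom labels, in `O=[C:7]([N:5]=[N+:4]=[N-:1])[CH2:9]Oc1ccccc1>>[N:1]#[N:4].O=[C:7]=[N:5][CH2:9]Oc1ccccc1`?

As drawn, from left to right, this step is a Curtius rearrangement.

One bond has to be made, C9-N5, and two have to be broken, C9-C7 and N5-N4. C9 exchanges one partner, C7, for another, N5, and N5 parts from N4.

What is the reactant? It is `[N-:1]=[N+:4]=[N:5][C:7](=O)[CH2:9]Oc1ccccc1`, a single molecule, an acyl azide. C7 is a carbonyl carbon: it bears the carbonyl oxygen, C9 and N5. N5 opens a chain of three nitrogen atoms, N5, N4 and N1, joined by two drawn double bonds. As drawn, N4 carries a formal positive charge and N1 a formal negative charge, and the molecule as a whole is neutral.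

What sits at the reacting atoms beyond these bonds? C9 is a methylene carbon: it carries two hydrogens and the oxygen of a phenoxy group. That oxygen stays on C9 on both sides of the arrow, and the six-membered ring of the phenyl group stands unchanged. C7 and N5 carry nothing beyond the atoms named.

What is new in the products? There are two molecules. In `O=[C:7]=[N:5][CH2:9]Oc1ccccc1`, C7-N5 rises to a double bond, and C7 now bears two double bonds, one to oxygen and one to N5: this is an isocyanate group. C9 bears N5, its two hydrogens and the phenoxy oxygen. In `[N:1]#[N:4]`, N4-N1 rises to a triple bond, and the formal charges on N4 and N1 are gone: this is dinitrogen, neutral and free of the rest.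

Geometries from B3LYP-D3(BJ)/def2-SVP; on them electronic energies in the gas phase, barriers from the reactant at its lowest located minimum.

+0.8 kcal/mol: by so much this step's barrier moves from B3LYP/def2-SVP, 35.2 kcal/mol, to B3LYP-D3(BJ)/def2-SVP, 36.0 kcal/mol.

Of its class 211 steps are computed alike: for them that move has a median of +0.3 kcal/mol, and eight of ten lie between -0.2 kcal/mol and +0.6 kcal/mol: this step lies over the upper end of that span.

The class's median move, +0.3 kcal/mol, is small: what counts on a next step of this class computed alike is the allowance: the barrier at B3LYP/def2-SVP with the median added came within 0.5 kcal/mol of the barrier at B3LYP-D3(BJ)/def2-SVP in eight of ten or more of these steps.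

This step's own sum, 35.5 kcal/mol, misses its barrier at B3LYP-D3(BJ)/def2-SVP by 0.5 kcal/mol: within the allowance; that allowance is the span's longer side: a step can lie beyond the nearer end of the span and within the allowance; taken as it is, the barrier at B3LYP/def2-SVP misses that at B3LYP-D3(BJ)/def2-SVP by 0.8 kcal/mol; this step is one of the 211 steps counted.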